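The forecaster could see the two reactants, the single product, the list of bonds that change and the setting of the calculation; it could see no energy, no length and no bond order. The reactants are `N[C-]=[NH2+]` and `CC(C)CO`, and the product is `CC(C)(CO)C(N)N`. With labels the step reads `[C-:7]([NH2:4])=[NH2+:8].C[CH:3](C)CO>>C[C:3](C)(CO)[CH:7]([NH2:4])[NH2:8]`. In the reactant drawing C7 carries a formal negative charge and N8 a formal positive one, and C7 is bonded to the two nitrogen atoms N4 and N8 alone. C3 bears two methyl groups, a hydroxymethyl group and the hydrogen H3. Between the reactant drawing and the product drawing C3-H3 breaks, C7-H3 forms and C3-C7 forms, so that C7 stands between C3 and H3 in the product. The three reacting atoms C3, H3 and C7 make up a ring of three atoms at the transition state.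

The forecaster reasoned that the small reactant is a divalent carbon species in which both amino groups donate into an empty orbital on C7. It thought that this donation would leave the species unusually stable. The forecaster mistakenly judged the bond from C3 to H3 to be the weakest of its kind in the alcohol (the C-H bonds of the hydroxymethyl group are weaker), but it thought that this bond would remain an unactivated one, with no heteroatom on C3 to take up charge. From the stabilisation at C7 the forecaster inferred that little would be gained until bonding had advanced. On that reasoning it expected a high barrier and a late transition state. The forecaster pictured a triangle in which the old bond to H3 would be stretched substantially while the new bond from C7 to H3 would remain longer than a finished bond of its kind.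

The energies are electronic energies at B3LYP-D3/TZVP in the gas phase, each side as the set optimised it, each molecule on its own: the energies and the saddle point come from the RGD1 data set, which assigned the saddle point to this reaction with a trained classifier and reports no path followed from it at a DFT level. Ours are the bond orders (Wiberg, IAO basis) and the IAO charges, at B3LYP-D3(BJ)/def2-SVP on the set's geometries.

The geometry of the saddle point comes before the energies. For the new bond to hydrogen the optimised structure has C7-H3 at 1.13 Å at the transition state. On this distance, the forecast of 1.28 Å for C7-H3 came out 0.15 Å too long, which counts as a hit. The bond that is given up appears as C3-H3 at 1.66 Å. The forecast of 1.42 Å for C3-H3 came out 0.24 Å too short. The third side of the triangle is C3-C7 at 2.42 Å.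

The bond orders describe the same picture in another unit. They show C7-H3 with a bond order of 0.77, C3-H3 with a bond order of 0.16 and C3-C7 with a bond order of 0.48. Expressed as shares, C7-H3 stands at 82% of its change in bond order, and C3-H3 stands at 83% of its change in bond order. For the carbon-carbon bond, C3-C7 stands at 51% of its change in bond order. At the transition state, C7-H3 is further along than C3-C7, and at the transition state, C3-H3 is further along than C3-C7. The two bonds from C7 to nitrogen are found as C7-N8 with a bond order of 1.14 at the transition state and C7-N4 with a bond order of 1.24. As a single figure for the triangle, on average the three forming and breaking bonds stand at 72% of their change in bond order. Regarding the position of the saddle point, the blind forecast that the transition state would be late holds: this is a late transition state.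

The energies remain. The step comes with a -28.2 kcal/mol reaction energy. For the back reaction the data set implies a reverse barrier above the product that comes to 64.6 kcal/mol. In the forward direction the calculation gives a 36.3 kcal/mol barrier above the separate reactants. Against that figure, the blind forecast of 46.0 kcal/mol for the barrier came out 9.7 kcal/mol too high.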